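`[C-:1]#[O+:6].N/C=[C:7](\O)[NH:8]O`

The two reactions share one skeleton. Carbon monoxide, `[C-:1]#[O+:6]`, meets an alkene whose carbon C7 carries the hydroxylamine nitrogen N8, while the neighbouring alkene carbon carries an amino group. As drawn, C1-C7 forms, N8-C1 forms and N8-C7 breaks, and C1 ends up between the two atoms that were joined at the start. The single change sits directly on C7, an atom that takes part in a new bond and in a broken one: a hydroxy group in `N/C=[C:7](\O)[NH:8]O`, a hydrogen in `N/C=C/NO`. The products are `N/C=C(\O)C(=O)NO` and `N/C=C/C(=O)NO`.

From the structures alone, the forecaster reasoned that C7 would take on partial cationic character while it is bound to both the incoming carbon and the departing nitrogen. It reasoned that in the hydrogen member only the remote amino group could support C7. An oxygen lone pair placed on C7 itself was expected to feed the developing deficiency and to make C7 the readier partner for C1. The forecaster judged that the added group beside the incoming carbon and the conjugation within the hydroxy reactant would count against this. The forecaster concluded that the hydroxy member would have the lower barrier.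

For all energies that follow, the level is ωB97M-V/def2-TZVP//B3LYP-D3(BJ)/def2-SVP in the gas phase and the energies are given in electronic energy, unless something else is named; a barrier is counted from the complex of the two partners. On the direction of the effect, the blind forecast that the hydroxy member would have the lower barrier holds: the barrier in electronic energy above the complex of the two partners at ωB97M-V/def2-TZVP//B3LYP-D3(BJ)/def2-SVP in the gas phase for the hydrogen member, 78.0 kcal/mol, is higher than that for the hydroxy member, 73.2 kcal/mol. In the computed pair, the barrier in electronic energy above the complex of the two partners at ωB97M-V/def2-TZVP//B3LYP-D3(BJ)/def2-SVP in the gas phase of the hydroxy member lies 4.8 kcal/mol below that of the hydrogen member. The blind forecast of 3.0 kcal/mol for the gap by which the hydroxy member would lie below the other, both barriers taken in electronic energy above the complex of the two partners at ωB97M-V/def2-TZVP//B3LYP-D3(BJ)/def2-SVP in the gas phase, came out 1.8 kcal/mol too small, which counts as a hit.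

The two saddle points can then be set side by side, and by bond order is meant the Wiberg bond order in the IAO basis, by charge the IAO charge, at B3LYP-D3(BJ)/def2-SVP. On the position along the path, the transition state is late in both members. Regarding the two bonds of N8, at the transition state of the hydroxy member, N8-C7 is less advanced than N8-C1, and at the transition state of the hydrogen member, N8-C7 is less advanced than N8-C1. Across the pair, the two members are about the same in the share of its change in bond order that C1-C7 has made, the share of its change in bond order that N8-C1 has made and the share of its change in bond order that N8-C7 has made, all at the transition state.

The charges come next, beginning with the substituted atom: the charge on C7 at the transition state of the hydrogen member, -0.13 e, is more negative than that at the transition state of the hydroxy member, 0.22 e. For the migrating nitrogen, the charge on N8 at the transition state of the hydroxy member, -0.04 e, is more negative than that at the transition state of the hydrogen member, 0.00 e. At the carbon of carbon monoxide, the charge on C1 at the transition state of the hydrogen member, 0.11 e, is more positive than that at the transition state of the hydroxy member, 0.08 e.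

As to where the step ends, the reaction energy in electronic energy between the minima at the two ends of the path at ωB97M-V/def2-TZVP//B3LYP-D3(BJ)/def2-SVP in the gas phase for the hydroxy member, -22.8 kcal/mol, is higher than that for the hydrogen member, -27.3 kcal/mol. The geometry's own level offers a second look at each member: the optimised structures yield a 60.7 kcal/mol barrier in electronic energy above the complex of the two partners at B3LYP-D3(BJ)/def2-SVP in the gas phase for the hydroxy member. Its counterpart shows a 67.9 kcal/mol barrier in electronic energy above the complex of the two partners at B3LYP-D3(BJ)/def2-SVP in the gas phase for the hydrogen member.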